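`[BH3-:4][NH3+:5].CC(C)[N:1]=[C:9](C)C`

Which bonds have to be made and broken, among H5-N1, H4-C9, H5-N5 and B4-H4, in this reaction: `[BH3-:4][NH3+:5].CC(C)[N:1]=[C:9](C)C>>[BH2:4][NH2:5].CC(C)[NH:1][CH:9](C)C`? The step drawn here, read from left to right, is a transfer of two hydrogens from an amine borane to an imine. What do you see on the left? The amine borane has B4 bonded to N5, each with three hydrogens and a formal charge, negative on B4 and positive on N5; H4 sits on B4 and H5 on N5. The imine has N1 double-bonded to C9, with an isopropyl group on N1 and two methyl groups on C9. And the hydrogens? H5 passes from N5 to N1, where H5-N1 forms, and H4 passes from B4 to C9, where H4-C9 forms. On the right, B4 and N5 are neutral, with two hydrogens each. C9-N1 drops to a single bond, and you end with N1 carrying the former H5 and two isopropyl groups. The zero of every barrier is the separated molecules; one level serves throughout, B3LYP-D3(BJ)/def2-SVP, and the energies are electronic; nothing was optimised in a solvent model: the gas-phase geometries are kept, and the energy in such a model is computed on them as they are. For this step the calculation gives a barrier of 4.6 kcal/mol in the gas phase and of 14.0 kcal/mol in a conductor-like polarizable continuum model of acetonitrile, and the shift is +9.4 kcal/mol. With 117 steps of this class counted, the same change of medium shifts the barrier by +9.4 kcal/mol in the median, and by +6.9 kcal/mol to +11.1 kcal/mol in eight of ten; this step belongs to those counted and lies within that span. As for a further step of this class, add 9.4 kcal/mol to its barrier in the gas phase to estimate the one in the conductor-like model of acetonitrile, plus or minus 2.5 kcal/mol, the span's greatest distance from the median; what the margin covers is the shift's spread among the counted steps, not a model's error. For the step at hand, 4.6 kcal/mol plus 9.4 kcal/mol gives 14.0 kcal/mol, the very value computed in the conductor-like model of acetonitrile, to the tenth; with nothing added the gap would be 9.4 kcal/mol. With the geometries unchanged, a better level, ωB97M-V/def2-TZVP, gives this step a gas-phase barrier of 11.8 kcal/mol.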